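The forecaster could see the structures, the bonds that change, the level and the medium; it could not see a single number of the calculation. The step as drawn is `CC[C:3]1=[C:7](OC)[CH2:4][S:9](=O)(=O)[CH2:5]1>>CC[C:3]([C:7](OC)=[CH2:4])=[CH2:5].O=[S:9]=O`. As drawn, from left to right, this step is a cheletropic loss of sulfur dioxide from a 3-sulfolene to a diene. The reactant is a five-membered ring. Going round it, S9 is bonded to C4 and C5, C4 to C7, C5 to C3, and C3 and C7 share the ring double bond. S9 carries two oxygens, C3 bears the ethyl group and C7 bears the methoxy group. C4 and C5 are methylene carbons, so C4 stands next to the methoxy-bearing carbon and C5 next to the ethyl-bearing carbon. C4-S9 and C5-S9 both break, and S9 leaves with its two oxygens as sulfur dioxide. C4-C7 rises to a double bond, C3-C5 rises to a double bond, and C7-C3 drops to a single bond. The diene carries the ethyl and methoxy groups on its two inner carbons, C3 and C7, while C4 and C5 are its methylene ends.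

The forecaster reasoned that the departing sulfur dioxide would carry electron density away from the carbons. It reasoned that C4 and C5 would acquire partial positive character as their bonds to S9 lengthened. The methoxy group on C7 was expected to stabilize electron deficiency at C7 and at the neighbouring positions. The forecaster concluded that C4-S9 would be the more advanced of the two bonds and the longer at the saddle point. The ethyl group on C3 was thought to be a mild donor and mostly a spectator. The forecaster judged that the barrier would come from two strong carbon-sulfur bonds stretching before the conjugation of the diene was gained. It expected the methoxy group to trim that barrier by stabilizing the partly formed diene and the polarized saddle point. The forecaster pictured a ring whose two methylene carbons would have pulled away from sulfur. The forecaster judged that the transition state would be central because the step should be uphill but not steeply so and the geometry should lie between the intact ring and the separated fragments.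

Three questions now stand in turn: how high the barrier is, how long the two carbon-sulfur bonds are at the saddle point, and how far the change has gone there. The level is ωB97M-V/def2-TZVP//B3LYP-D3(BJ)/def2-SVP in the gas phase and the energies are given in electronic energy, unless something else is named; a barrier is counted from the minimum at the reactant end of the path. The calculation gives a 30.9 kcal/mol barrier in electronic energy above the minimum at the reactant end of the path at ωB97M-V/def2-TZVP//B3LYP-D3(BJ)/def2-SVP in the gas phase. The blind forecast of 33.0 kcal/mol for the barrier in electronic energy above the minimum at the reactant end of the path at ωB97M-V/def2-TZVP//B3LYP-D3(BJ)/def2-SVP in the gas phase was 2.1 kcal/mol too high. The balance of the step comes to a reaction energy of 9.9 kcal/mol in electronic energy between the minima at the two ends of the path at ωB97M-V/def2-TZVP//B3LYP-D3(BJ)/def2-SVP in the gas phase.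

The lengths start from the intact ring, where the optimised geometry has C4-S9 measuring 1.83 Å at the reactant end of the path and C5-S9 measuring 1.83 Å. Along the path the stretched geometry shows C4-S9 measuring 2.09 Å at the transition state. The forecast of 2.45 Å for C4-S9 was 0.36 Å too long. The other carbon-sulfur bond appears as C5-S9 measuring 2.37 Å. The forecast of 2.30 Å for C5-S9 was 0.07 Å too short, which counts as a hit.

How far the change has gone is a matter of bond orders. Bond orders are Wiberg bond orders in the IAO basis and charges are IAO charges, at B3LYP-D3(BJ)/def2-SVP. Among the four carbons of the diene unit the calculation has C4-C7 with a bond order of 1.21 at the transition state, C3-C5 with a bond order of 1.38 and C7-C3 with a bond order of 1.40. For the pair on sulfur, the bond order of C4-S9 at the transition state, 0.50, is larger than that of C5-S9, 0.32. C4-S9 stands at 39% of its change in bond order at the transition state, and C5-S9 stands at 57% of its change in bond order. The blind forecast that C4-S9 would be the more advanced and the longer bond does not hold: C5-S9 is further broken and longer. On average the two breaking bonds stand at 48% of their change in bond order. The pair of breaking bonds comes with a synchronicity of 0.80 at the transition state. Along the path the bonds change in one stage. The blind forecast that the transition state would be central holds: the transition state is central.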